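The question is what barrier each of the two ways of joining the ylide `C/[N+:3]([CH2-:9])=[CH:1]\[C:7](C)=O` to the alkyne `CC[C:8]#[C:2]C` has.

The structures as drawn answer part of this. In the ylide, N3 carries a positive formal charge and a methyl group, and it stands between the two carbons that must react. C9, drawn with the negative formal charge, is a bare methylene end with two hydrogens. C1 is joined to N3 by a double bond, holds one hydrogen and bears an acetyl group through C7. In the alkyne, C2 and C8 are joined by the triple bond; C2 bears a methyl group and C8 an ethyl group.

Two bonds form on each path, and the paths differ in which alkyne carbon meets which end of the ylide. Path 1 is drawn as `C/[N+:3]([CH2-:9])=[CH:1]\[C:7](C)=O.CC[C:8]#[C:2]C>>CC[C:8]1=[C:2](C)[C@@H:1]([C:7](C)=O)[N:3](C)[CH2:9]1`: C1-C2 forms and C9-C8 forms. Path 2 is drawn as `C/[N+:3]([CH2-:9])=[CH:1]\[C:7](C)=O.CC[C:8]#[C:2]C>>CC[C:8]1=[C:2](C)[CH2:9][N:3](C)[C@@H:1]1[C:7](C)=O`: C1-C8 forms and C9-C2 forms. Each product holds a five-membered ring with one nitrogen atom. In both products the triple bond C2-C8 of the alkyne has become a ring double bond, and the double bond C1-N3 of the ylide has become a single bond.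

From the structures alone, the two ends of the alkyne should be hard to tell apart. A methyl group and an ethyl group would push electron density to about the same degree, and the orbital coefficients on C2 and C8 should be almost equal. The forecaster reasoned that the choice of path must therefore rest on contact between groups. It judged that C1 would be the tight end of the ylide, with the acetyl group on it. Path 2 would bring C8 and its ethyl group against C1, and the ethyl chain would have to rotate away from the acetyl group and the methyl group on N3. The forecaster thought that some contact would remain at the transition state and would cost energy. Path 1 would put the methyl group of C2 next to C1, and the ethyl group was expected to sit beside the bare methylene end C9 with room to spare. The forecaster expected that path 1 would have the lower barrier.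

The setting, unless another is named: electronic energy, ωB97M-V/def2-TZVP//B3LYP-D3(BJ)/def2-SVP, the gas phase, with a barrier measured from the separated molecules. The blind forecast that path 1 would have the lower barrier does not hold: the barrier in electronic energy above the separated molecules at ωB97M-V/def2-TZVP//B3LYP-D3(BJ)/def2-SVP in the gas phase on path 1, 7.5 kcal/mol, and that on path 2, 7.5 kcal/mol, are about the same. As a gap, the barrier in electronic energy above the separated molecules at ωB97M-V/def2-TZVP//B3LYP-D3(BJ)/def2-SVP in the gas phase of path 2 and that of path 1 lie 0.0 kcal/mol apart, which counts as about the same. For the question posed, path 1 and path 2 lie too close to name a winner.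

The next thing to ask is what the two transition states look like. Both have the s-cis shape: the oxygen of the carbonyl group on C1 stands on the same side of its bond to C1 as the double bond C1-N3. Charges are IAO charges and bond orders are Wiberg bond orders in the IAO basis, at B3LYP-D3(BJ)/def2-SVP. In the calculation, the transition state is early in both paths. Side by side, the two paths are about the same in the mean share of their change in bond order that the two forming bonds have made, the charge on C1, the charge on C9 and the synchronicity, all at the transition state.

The alkyne carbons are the atoms at which the two paths exchange partners. Path 1 bonds C2 to C1 and C8 to C9, and its saddle point carries -0.07 e on C2 at the transition state of path 1 and -0.09 e on C8. Path 2 bonds C8 to C1 and C2 to C9, and its saddle point carries -0.07 e on C8 at the transition state of path 2 and -0.09 e on C2.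

A second pair of barriers comes from the level used for the geometries: the barrier in electronic energy above the separated molecules at B3LYP-D3(BJ)/def2-SVP in the gas phase on path 1, 4.1 kcal/mol, and that on path 2, 4.3 kcal/mol, are about the same. Both reactions end in the drawn products, and the reaction energy in electronic energy between the separate, relaxed molecules of the two sides at ωB97M-V/def2-TZVP//B3LYP-D3(BJ)/def2-SVP in the gas phase on path 1, -73.7 kcal/mol, and that on path 2, -74.2 kcal/mol, are about the same.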